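The reaction as drawn, `F[C:4]Cl.C[SiH:2](C)c1cc(F)cc(F)c1>>C[Si:2](C)(c1cc(F)cc(F)c1)[C@@H:4](F)Cl`, puts a fluorine and a chlorine on C4 and nothing else, while Si2 carries two methyl groups, a phenyl ring with two fluorine atoms on it, and H2. The step drawn here, read from left to right, is an insertion of a singlet carbene into the Si-H bond of a hydrosilane. Partner A is `F[C:4]Cl`, which bears C4, and partner B is `C[SiH:2](C)c1cc(F)cc(F)c1`, which bears Si2 and H2. Two bonds must form, C4-Si2 and C4-H2, and one must break, Si2-H2. All three bonds meet at H2, C4 and Si2, and the two methyl groups and the ring stay on silicon from one side of the arrow to the other. The drawing leaves several things open. Does the path pass through an intermediate, or does one saddle point carry the whole change? How far has each bond come at that point? Which partner gives electrons? What does it cost to bend each partner into shape?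

On the first of these, the path runs in one stage. The optimised saddle point has a single imaginary frequency of 239i cm-1, and its geometry has 2.29 Å for C4-Si2 and 1.75 Å for C4-H2 and 1.55 Å for Si2-H2 at the transition state. The ends of the path supply the reference distances, with Si2-H2 at 1.49 Å at the reactant end of the path, then C4-Si2 at 1.92 Å at the product end of the path and C4-H2 at 1.10 Å.

How far has each bond travelled? Throughout this discussion, the charges are IAO charges and the bond orders are of Wiberg's kind, in the IAO basis, at B3LYP-D3(BJ)/def2-SVP. The three forming and breaking bonds have made 36% of their change in bond order on average at the transition state, and the saddle point is early. For the two new bonds to the carbon, the bond order of C4-Si2 at the transition state, 0.35, and that of C4-H2, 0.31, are about the same. The bond being broken has a bond order of 0.60 for Si2-H2 at the transition state. Si2-H2 and C4-H2 are about equally far along at the transition state. What moves in the reaction coordinate? Of the stretching of the three forming and breaking bonds in the imaginary mode, C4-H2 makes up 57%. At the silicon end, of the stretching of the three forming and breaking bonds in the imaginary mode, C4-Si2 makes up 38%.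

Now the question of electrons. Among the frontier orbitals, the gap from the HOMO of partner B to the LUMO of partner A at B3LYP-D3(BJ)/def2-SVP, 4.0 eV, is smaller than the gap from the HOMO of partner A to the LUMO of partner B at B3LYP-D3(BJ)/def2-SVP, 6.7 eV. The carbon atom has a charge of 0.09 e on C4 at the reactant end of the path and a charge of 0.03 e on C4 at the transition state. The silicon atom has a charge of 0.95 e on Si2 at the reactant end of the path and a charge of 1.02 e on Si2 at the transition state.

The energies come next. For all of them, the setting, unless another is named: electronic energy with zero-point energy, ωB97M-V/def2-TZVP//B3LYP-D3(BJ)/def2-SVP, the gas phase, with a barrier measured from the complex of the two partners. What does the bending of each partner cost? The electronic distortion energy of partner A at B3LYP-D3(BJ)/def2-SVP in the gas phase, 0.4 kcal/mol, is smaller than that of partner B, 5.6 kcal/mol. Set against this stands an electronic interaction energy of -4.3 kcal/mol between the two distorted partners at the transition state at B3LYP-D3(BJ)/def2-SVP in the gas phase.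

How high is the barrier, then? The calculation gives an 8.9 kcal/mol barrier above the complex of the two partners, in electronic energy with zero-point energy at ωB97M-V/def2-TZVP//B3LYP-D3(BJ)/def2-SVP in the gas phase. And where does the step end? The step closes with a reaction energy that comes to -62.7 kcal/mol between the minima at the two ends of the path, in electronic energy with zero-point energy at ωB97M-V/def2-TZVP//B3LYP-D3(BJ)/def2-SVP in the gas phase.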